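`Brc1ccc([C:5]#[N+:1][CH-:9]/[CH:7]=[CH:10]\[CH3:2])cc1`

Two groups stand at the reacting atoms as drawn: a para-bromophenyl group sits on C5, and C2 is a methyl carbon that carries H2 and is attached to C10. The reaction as drawn is `Brc1ccc([C:5]#[N+:1][CH-:9]/[CH:7]=[CH:10]\[CH3:2])cc1>>Brc1ccc(/[CH:5]=[N:1]/[CH:9]=[CH:7]\[CH:10]=[CH2:2])cc1`. The step drawn here, read from left to right, is a [1,6] shift of hydrogen from a methyl group, cis to the dipole on the far carbon of the vinyl group, to the nitrile carbon of a C-vinyl nitrile ylide, giving a 2-azatriene.

The reactant is a neutral molecule with two opposite formal charges on adjacent atoms: the positive charge stands on N1, which is triple-bonded to the nitrile carbon C5, and the negative charge stands on C9, a carbon with one hydrogen. C5 carries no hydrogen on this side. The double bond of the vinyl group joins C7 and C10, and C2 is the sole carbon of the chain with three hydrogens.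

The product carries no formal charges. It is an open chain of six heavy atoms in the drawn sequence C5, N1, C9, C7, C10, C2, with three double bonds in alternation. One end of this chain is a methylene end at C2, and the other end is C5, which bears the aryl group and the former H2.

H2-C5 is the new bond on the product side, and H2-C2 is lost. C2-C10 rises to a double bond, as does C7-C9, and C10-C7 drops to a single bond. The triple bond between the nitrile carbon and nitrogen is drawn as a double bond in the product.

A reaction energy here is the product side's energy less the reactant side's, taken between the reactant and the product, each at its lowest located minimum; everything here is at B3LYP-D3(BJ)/def2-SVP in the gas phase, the geometries and harmonic frequencies too; in this class one molecule becomes another; for the free energies every species is an ideal gas at 1 atm and 298.15 K; the entropy term is minus the temperature times the change of entropy, product side less reactant side, a plus sign for entropy lost. This step has an electronic reaction energy of -26.6 kcal/mol; in free energy it stands at -24.4 kcal/mol: a correction of +2.2 kcal/mol. By itself the entropy term is +1.7 kcal/mol: no molecule is gained or lost, so almost none of the free motion becomes vibration, or vibration free motion; zero-point energy and thermal enthalpy make up the other +0.5 kcal/mol of the correction. Leaving the class aside and counting all 17,607 computed steps in which one molecule becomes another, none larger than 26 non-hydrogen atoms, +0.1 kcal/mol is the median correction, and from -1.6 kcal/mol to +3.1 kcal/mol lie four in five; for a step whose class is not counted, that gives the rule by the count of molecules: the electronic reaction energy as it stands, margin 3.0 kcal/mol. Counting this class alone, 166 steps give a median correction of +2.2 kcal/mol, four in five between +1.3 kcal/mol and +3.2 kcal/mol; the step told here stands inside that range. To estimate the reaction energy in free energy of a further step of this class, add 2.2 kcal/mol to its electronic reaction energy and allow a margin of 1.0 kcal/mol (that range's widest reach from the median: at least four in five of the counted corrections are inside that margin); both margins are on the correction between the two kinds of energy, neither on the level's own error. Here the rule by the count of molecules leaves -26.6 kcal/mol as it stands, and the calculation gives -24.4 kcal/mol: a gap of 2.2 kcal/mol, inside that rule's margin of 3.0 kcal/mol. The class's rule on this step: -26.6 kcal/mol plus 2.2 kcal/mol gives -24.4 kcal/mol, which is the computed value to the tenth; on this step the class's rule is the closer of the two.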